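I start with the bonds to make and break in `C[Si](C)(C)C[C:9]([CH:4]=[CH2:6])=[CH2:7].N#C[C:5]#[CH:1]>>C[Si](C)(C)C[C:9]1=[CH:4][CH2:6][C:5](C#N)=[CH:1][CH2:7]1`. C6-C5 forms and C7-C1 forms. Those are the two new bonds, and nothing breaks outright. C5-C1 drops to a double bond. C4-C9 rises to a double bond. C6-C4 and C9-C7 each drop to a single bond. The cyano group stays on C5, and the trimethylsilylmethyl group stays on C9. The product is a six-membered ring with two double bonds. As drawn, from left to right, this step is a Diels-Alder reaction with an alkyne as the dienophile.

At the saddle point the reacting atoms form a ring of six atoms. That saddle point and the minima on both sides were optimised at B3LYP-D3(BJ)/def2-SVP. I keep those geometries. Every other level here is a single point on them. So I have two questions. How high is the barrier? How far does the number differ from level to level? I fix the convention now. What follows is electronic energy at B3LYP-D3(BJ)/def2-SVP in the gas phase, with each barrier counted from the separated molecules, wherever nothing else is named.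

Shifts come next, one level at a time. I take M06-2X/6-31G(d), then M06-2X/6-311+G(d,p), then PBE0-D3(BJ)/def2-SVP. I begin with the basis set named shortest. With B3LYP-D3(BJ)/def2-SVP as the reference, M06-2X/6-31G(d)//B3LYP-D3(BJ)/def2-SVP gives a barrier, counted from the separated molecules, that is 3.8 kcal/mol higher, in electronic energy in the gas phase. Now the second basis set with that functional. With B3LYP-D3(BJ)/def2-SVP as the reference, M06-2X/6-311+G(d,p)//B3LYP-D3(BJ)/def2-SVP gives a barrier, counted from the separated molecules, that is 5.6 kcal/mol higher, in electronic energy in the gas phase. Now the other functional. With B3LYP-D3(BJ)/def2-SVP as the reference, PBE0-D3(BJ)/def2-SVP//B3LYP-D3(BJ)/def2-SVP gives a barrier, counted from the separated molecules, that is 1.7 kcal/mol lower, in electronic energy in the gas phase.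

Now the barriers themselves, in the same order. My reference point is a barrier that comes to 10.7 kcal/mol in electronic energy above the separated molecules at B3LYP-D3(BJ)/def2-SVP in the gas phase. Then I write down a barrier that comes to 14.5 kcal/mol in electronic energy above the separated molecules at M06-2X/6-31G(d)//B3LYP-D3(BJ)/def2-SVP in the gas phase. Next comes a barrier that comes to 16.3 kcal/mol in electronic energy above the separated molecules at M06-2X/6-311+G(d,p)//B3LYP-D3(BJ)/def2-SVP in the gas phase. The remaining level leaves a barrier that comes to 9.0 kcal/mol in electronic energy above the separated molecules at PBE0-D3(BJ)/def2-SVP//B3LYP-D3(BJ)/def2-SVP in the gas phase.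

One question is left: what does the whole step release? I keep the same order. The geometry's own level has a reaction energy that comes to -69.3 kcal/mol in electronic energy between the separate, relaxed molecules of the two sides at B3LYP-D3(BJ)/def2-SVP in the gas phase. Then I note a reaction energy that comes to -72.1 kcal/mol in electronic energy between the separate, relaxed molecules of the two sides at M06-2X/6-31G(d)//B3LYP-D3(BJ)/def2-SVP in the gas phase. Next comes a reaction energy that comes to -67.2 kcal/mol in electronic energy between the separate, relaxed molecules of the two sides at M06-2X/6-311+G(d,p)//B3LYP-D3(BJ)/def2-SVP in the gas phase. I close with a reaction energy that comes to -80.3 kcal/mol in electronic energy between the separate, relaxed molecules of the two sides at PBE0-D3(BJ)/def2-SVP//B3LYP-D3(BJ)/def2-SVP in the gas phase.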